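`C[C:9](=[O:2])[N:3](C(F)(F)F)[Si:1](C)(C)C>>C/[C:9]([O:2][Si:1](C)(C)C)=[N:3]\C(F)(F)F`

`C[C:9](=[O:2])[N:3](C(F)F)[Si:1](C)(C)C>>C/[C:9]([O:2][Si:1](C)(C)C)=[N:3]\C(F)F`

One class holds both reactions shown: taken from left to right as drawn, either one is a 1,3-shift of a silyl group from nitrogen to oxygen.

Same in both: the bond changes, and the four atoms that carry them, Si1, O2, N3 and C9. Left-hand side first, one molecule in each reaction. The trifluoromethyl member starts from an amide whose nitrogen N3 carries a trimethylsilyl group through Si1, a trifluoromethyl group and the carbonyl carbon C9; C9 also carries a methyl group and is double-bonded to O2. The difluoromethyl member starts from the same frame with a difluoromethyl group on N3. The right-hand side is again one molecule in each reaction. Reading it against the left-hand side: Si1-O2 is a new bond, Si1-N3 is lost, N3-C9 rises to a double bond and C9-O2 drops to a single bond. The one group changed is the fluorinated group on N3, where a hydrogen of the difluoromethyl member stands in place of one fluorine of the trifluoromethyl member. On the left-hand side this group sits on N3, an atom whose bonds change, beside Si1 and C9. On the right-hand side it is still on N3, now with the double bond to C9 beside it, and N3 reaches Si1 only through C9 and O2.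

A reaction energy is, for both members, the difference between the reactant and the product, each at its lowest located minimum, left-hand side subtracted from right-hand side; neither kind of energy has structures of its own: structures and harmonic frequencies are those of B3LYP-D3(BJ)/def2-SVP; only the kind of energy changes; level and medium stay B3LYP-D3(BJ)/def2-SVP and the gas phase; lower means further towards the negative; at 1.0 kcal/mol or less apart, two reaction energies are too close to call; the zero-point-corrected energy of a molecule is its electronic energy together with what its harmonic vibrations hold at absolute zero.

The trifluoromethyl member's reaction energy in electronic energy amounts to -1.5 kcal/mol, the difluoromethyl member's to 3.5 kcal/mol; the two differ by 5.0 kcal/mol, with the trifluoromethyl member the lower.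

For the reaction energy in the zero-point-corrected energy the calculation returns -2.0 kcal/mol for the trifluoromethyl member and 3.0 kcal/mol for the difluoromethyl member; the two differ by 5.0 kcal/mol, with the trifluoromethyl member the lower.

The difluoromethyl member's reaction energy less the trifluoromethyl member's equals the energy of an exchange on paper, in which the difluoromethyl member's reaction runs forwards and the trifluoromethyl member's backwards.

As the kind of energy changes, the trifluoromethyl member's reaction energy shifts by -0.5 kcal/mol, the difluoromethyl member's by -0.5 kcal/mol: the difference stays at +5.0 kcal/mol, the same to the tenth.

For this class the count runs over 216 pairs, which draw on 160 reactions: signs aside, the median is 0.4 kcal/mol for a reaction energy's shift and 0.2 kcal/mol for a difference's change, and 0.3 kcal/mol bounds the change in eight pairs out of ten; of 95 pairs with a lower member in electronic energy, that member is still the lower in the zero-point-corrected energy in 87, the other one in none, and the call is too close in 8; this pair was itself counted for the class.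

Looking ahead to the next pair of this class, estimate the difference in the zero-point-corrected energy by the one in electronic energy; eight times out of ten the two lie within 0.3 kcal/mol; in 87 of the 95 ranked pairs the lower member stays the same; for a single reaction energy the median shift is 0.4 kcal/mol: at least twice a difference's 0.2 kcal/mol; the counts compare one setting with the other and give no verdict on the harmonic treatment.

In this pair the difference is the same to the tenth at both settings, within the rule's 0.3 kcal/mol; and the trifluoromethyl member keeps the lower reaction energy from electronic energy to the zero-point-corrected energy.

How often such an estimate holds was counted on some computed cases of the class; for further cases it may hold less often.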